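What bonds change in this step, and how does its barrier compare between two calculations and among steps of its class? In `COC(=O)[C:3]([C:8](C1CCCC1)=[CH2:6])=[N+:9]=[N-:2]>>COC(=O)[C:3]1=[C:8](C2CCCC2)[CH2:6][N:2]=[N:9]1`, C3 carries the methyl ester group and the diazo unit, whose inner nitrogen N9 is formally positive and whose terminal nitrogen N2 is formally negative. Next to C3 stands C8, which bears the cyclopentyl group and is double-bonded to the methylene end C6. The step drawn here, read from left to right, is a 1,5-electrocyclisation of a vinyldiazo compound to a 3H-pyrazole. N2 and C6 stand at the two ends of the chain N2, N9, C3, C8, C6, and the C6-N2 bond forms between them. C8-C3 rises to a double bond and C6-C8 drops to a single bond. The carbon-nitrogen bond of the diazo unit is drawn single in the product, and both formal charges are gone. The new ring has five atoms: C3, C8, C6, N2 and N9. In it C6 is a methylene between C8 and N2, and the ester on C3 and the cyclopentyl group on C8 stand on the ring's carbon-carbon double bond. Both barriers are electronic energies in the gas phase, counted from the reactant at its lowest located minimum, on geometries from B3LYP-D3(BJ)/def2-SVP. Between M06-2X/def2-TZVP and ωB97M-V/def2-TZVP this step's barrier moves by -3.6 kcal/mol: from 30.3 kcal/mol to 26.7 kcal/mol. For that change the class's median is -3.4 kcal/mol over 65 steps computed alike; eight of ten lie between -3.8 kcal/mol and -3.0 kcal/mol; this step lies inside that span. Take the barrier at M06-2X/def2-TZVP of a next step computed alike and add the median of its class; the barrier at ωB97M-V/def2-TZVP should lie within 0.4 kcal/mol of that: it held in eight of ten or more of these steps. Taken as it is, this step's barrier at M06-2X/def2-TZVP misses the one at ωB97M-V/def2-TZVP by 3.6 kcal/mol; adding the median gives 26.9 kcal/mol and leaves 0.2 kcal/mol: within the allowance. This step belongs to the 65 steps counted.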